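What has to happen for `CCC/[CH:9]=[S+:5]/[O-:8].FC(F)(F)[C:6]#[CH:7]>>CCC[C@@H:9]1[S:5][O:8][C:6](C(F)(F)F)=[CH:7]1` to go, and how high is the barrier on the way?

Two bonds have to be made, C9-C7 and O8-C6, and no bond has to break. C9-S5 drops to a single bond and C7-C6 drops to a double bond. Let us read that off the structures patiently, atom by atom.

Start with the molecule on the left. C9 carries a propyl group and one hydrogen and is doubly bonded to S5. S5 bears a formal plus charge and is singly bonded to O8, which bears a formal minus charge. Read along the chain, C9, S5 and O8 make a three-atom unit with two open ends, C9 and O8, and S5 in the middle. Now the molecule on the right, an alkyne with a triple bond between C6 and C7. C7 is the end carbon and carries one hydrogen; C6 carries the trifluoromethyl group.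

Take the two open ends in turn. C9 joins C7, the carbon with the hydrogen, and O8 joins C6, the carbon with the trifluoromethyl group. S5 takes on no new partner. Now walk round the product: S5 to O8, O8 to C6, C6 to C7, C7 to C9 and C9 back to S5, so a ring of five atoms closes. Each atom of the ring can be checked as drawn. C9 now has four single bonds, to the propyl group, its hydrogen, S5 and C7, and it is a stereocentre. C6 and C7 keep a double bond inside the ring. S5 and O8 bear no formal charge any more, and S5-O8 is drawn single on both sides. At the saddle point the reacting atoms form a ring of five atoms: C9, C7, C6, O8 and S5.

That leaves your second question, the height of the saddle point.

Each number in a solvent rests on single points at the gas-phase geometries, in electronic energy at B3LYP-D3(BJ)/def2-SVP, and is set against the gas phase; the barrier is counted from the complex of the two partners; up to 0.5 kcal/mol counts as about the same. For this one saddle point the calculation finds a barrier of 13.4 kcal/mol in the gas phase. In acetonitrile the conductor-like model raises the barrier by 1.2 kcal/mol and SMD raises it by 0.7 kcal/mol. In toluene the conductor-like model raises the barrier by 0.7 kcal/mol and SMD raises it by 0.3 kcal/mol: the second counts as about the same as in the gas phase. In the conductor-like model the barrier comes out about the same in acetonitrile and in toluene: 0.5 kcal/mol apart. The charges are IAO charges. The labelled atoms are C9, S5 and O8 of the three-atom unit and C6 and C7 of the alkyne, and at them C9-C7 and O8-C6 form, C9-S5 drops to a single bond and C7-C6 drops to a double bond. At the transition state the labelled atoms bear 0.39 e less charge, signs aside, than at the reactant end of the path. Of every 100 steps computed alike whose labelled atoms bear over 0.10 e less charge, signs aside, at the transition state, acetonitrile in the conductor-like model lowers the barrier in 31, leaves it about the same in 36 and raises it in 33: this step is one of the 33 with the higher barrier; in SMD acetonitrile raises this step's barrier. Oxidised sulfur needs a larger basis than def2-SVP. With the geometries unchanged, a better level, ωB97M-V/def2-TZVP, gives this step a gas-phase barrier of 20.9 kcal/mol.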